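Let us put the step on the board: `CC(C)(C)/[C:6](=[CH:1]/[O:5][C:8](C)=O)[C:4](C)=[O:7]>>CC(C)(C)/[C:6]([CH:1]=[O:5])=[C:4](\C)[O:7][C:8](C)=O`. As drawn, from left to right, this step is a 1,5-shift of an acyl group between the two oxygens of an enol ester of a 1,3-dicarbonyl compound.

The forecaster pictured C8 bridging the two oxygens in a cyclic transition state. It thought of C8 there as a tetrahedral-like carbon bearing its methyl group and its carbonyl oxygen.

Before we follow that thought any further, let us read the drawing slowly. On the left, O5 is bonded to C1, C1 is double-bonded to C6, and C6 carries the tert-butyl group and C4. C4 carries a methyl group and the doubly bonded O7, and C8 is the acetyl carbon on O5. On the right, C8 is on O7, and C1 with O5 makes an aldehyde. The tert-butyl group stays on C6 on both sides of the arrow. So O7-C8 forms and O5-C8 breaks. In the drawing, C1-O5 rises to a double bond and C4-C6 rises to a double bond. C6-C1 drops to a single bond and O7-C4 drops to a single bond.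

Now back to the forecaster. The forecaster reasoned that both oxygens were attached to the same conjugated enone unit and that the migrating group was the same acetyl in both minima. From this it expected a transition state nearly symmetric in the two carbon-oxygen distances, with both of them stretched. The forecaster judged the saddle point to be central. It guessed that the breaking bond O5-C8 would be a little shorter than the forming bond O7-C8. On the height of the barrier, the forecaster reasoned that a lone pair on O7 would already be oriented toward C8 and that charge separation would be small. The forecaster thought that a tetrahedral carbon with two partial bonds should still cost something. The forecaster guessed a length for each of the two bonds and a figure for the barrier.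

Now we turn to the calculation, and to the saddle point itself. The optimised structure there has a single imaginary frequency of 370i cm-1.

Let us start with the forming bond. The computed path has O7-C8 at 1.38 Å at the product end of the path and O7-C8 at 1.69 Å at the transition state. The forecast of 2.02 Å for O7-C8 was 0.33 Å too long.

Now the breaking bond. Here the calculation has O5-C8 at 1.37 Å at the reactant end of the path and O5-C8 at 1.72 Å at the transition state. The forecast of 1.95 Å for O5-C8 was 0.23 Å too long.

We want a second measure at the saddle point. By bond order is meant the Wiberg bond order in the IAO basis, by charge the IAO charge, at B3LYP-D3(BJ)/def2-SVP. How far have the two bonds come? The computed structure carries a bond order of 0.51 for O7-C8 at the transition state and a bond order of 0.48 for O5-C8. Along the carbon backbone we read a bond order of 1.32 for C4-C6 and a bond order of 1.38 for C6-C1. At the two oxygens on that backbone we read a bond order of 1.42 for C1-O5 and a bond order of 1.39 for O7-C4.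

Let us look at the motion in the imaginary mode as well. Of the stretching of the two forming and breaking bonds in the imaginary mode, O7-C8 makes up 44%. On the scale of bond order, O7-C8 stands at 51% of its change in bond order at the transition state, and O5-C8 stands at 54% of its change in bond order. The two forming and breaking bonds have made 52% of their change in bond order on average, with a synchronicity of 0.98 at the transition state. O5-C8 and O7-C8 are about equally far along at the transition state. The blind forecast that the transition state would be central holds: the saddle point is central.

That leaves the height of the climb, and we need our convention on the board for it. What follows is electronic energy at PBE0-D3(BJ)/def2-SVP on geometries from B3LYP-D3(BJ)/def2-SVP in the gas phase wherever nothing else is named, with each barrier counted from the reactant at its lowest located minimum. For this step the calculation gives a 19.7 kcal/mol barrier in electronic energy above the reactant at its lowest located minimum at PBE0-D3(BJ)/def2-SVP//B3LYP-D3(BJ)/def2-SVP in the gas phase. The blind forecast of 27.0 kcal/mol for the barrier in electronic energy above the reactant at its lowest located minimum at PBE0-D3(BJ)/def2-SVP//B3LYP-D3(BJ)/def2-SVP in the gas phase was 7.3 kcal/mol too high.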